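`CC(=O)/[CH:8]=[CH:1]/[CH:3]=[CH2:2].C/[N:7]=[CH:4]/c1ccoc1`

Two new bonds, C8-C4 and C2-N7, have to be made in the step `CC(=O)/[CH:8]=[CH:1]/[CH:3]=[CH2:2].C/[N:7]=[CH:4]/c1ccoc1>>CC(=O)[C@H:8]1[CH:1]=[CH:3][CH2:2][N:7](C)[C@@H:4]1c1ccoc1`. C4-N7 drops to a single bond, as do C8-C1 and C3-C2, while C1-C3 rises to a double bond. C8 carries the ketone group, C4 the furan ring and N7 a methyl group; once C8 is joined to C4 and C2 to N7, a ring of six atoms closes in the product. As drawn, from left to right, this step is a hetero-Diels-Alder reaction of a diene with a heterodienophile. At the saddle point the reacting atoms form a ring of six atoms, exo, with the ketone's carbonyl group s-cis to the C8-C1 double bond. This saddle point and the minima on both sides were optimised at B3LYP-D3(BJ)/def2-SVP, and every other level is a single point on those geometries. What barrier does the saddle point carry at each level, and what reaction energy belongs to each? How far does each barrier stand from the one at the geometry's own level?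

Unless the sentence names something else, read every energy as electronic energy at B3LYP-D3(BJ)/def2-SVP in the gas phase and every barrier as measured from the separated molecules. The calculation gives the step an 11.1 kcal/mol barrier in electronic energy above the separated molecules at B3LYP-D3(BJ)/def2-SVP in the gas phase. Three of the single-point levels share one functional and differ in basis set. The saddle point carries a 14.7 kcal/mol barrier in electronic energy above the separated molecules at M06-2X/6-31G(d)//B3LYP-D3(BJ)/def2-SVP in the gas phase. With the next basis set, the step has a 15.4 kcal/mol barrier in electronic energy above the separated molecules at M06-2X/6-311+G(d,p)//B3LYP-D3(BJ)/def2-SVP in the gas phase. The third basis set yields a 17.2 kcal/mol barrier in electronic energy above the separated molecules at M06-2X/def2-TZVP//B3LYP-D3(BJ)/def2-SVP in the gas phase. Two further functionals remain. One of them assigns the step a 12.5 kcal/mol barrier in electronic energy above the separated molecules at PBE0-D3(BJ)/def2-TZVP//B3LYP-D3(BJ)/def2-SVP in the gas phase. The last level assigns it a 14.2 kcal/mol barrier in electronic energy above the separated molecules at ωB97X-D/def2-SVP//B3LYP-D3(BJ)/def2-SVP in the gas phase.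

Now the reaction energies, with the levels taken in the same sequence. The geometry's own level has a reaction energy that comes to -26.9 kcal/mol in electronic energy between the separate, relaxed molecules of the two sides at B3LYP-D3(BJ)/def2-SVP in the gas phase. The three levels that share one functional yield a reaction energy that comes to -32.0 kcal/mol in electronic energy between the separate, relaxed molecules of the two sides at M06-2X/6-31G(d)//B3LYP-D3(BJ)/def2-SVP in the gas phase, a reaction energy that comes to -29.5 kcal/mol in electronic energy between the separate, relaxed molecules of the two sides at M06-2X/6-311+G(d,p)//B3LYP-D3(BJ)/def2-SVP in the gas phase and a reaction energy that comes to -26.9 kcal/mol in electronic energy between the separate, relaxed molecules of the two sides at M06-2X/def2-TZVP//B3LYP-D3(BJ)/def2-SVP in the gas phase. The two remaining levels yield a reaction energy that comes to -29.6 kcal/mol in electronic energy between the separate, relaxed molecules of the two sides at PBE0-D3(BJ)/def2-TZVP//B3LYP-D3(BJ)/def2-SVP in the gas phase and a reaction energy that comes to -35.8 kcal/mol in electronic energy between the separate, relaxed molecules of the two sides at ωB97X-D/def2-SVP//B3LYP-D3(BJ)/def2-SVP in the gas phase.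

The barriers can now be set against the one at the geometry's own level, again one level at a time. For the opening basis set of the shared functional, with B3LYP-D3(BJ)/def2-SVP as the reference, M06-2X/6-31G(d)//B3LYP-D3(BJ)/def2-SVP gives a barrier, counted from the separated molecules, that is 3.6 kcal/mol higher, in electronic energy in the gas phase. For the next basis set, with B3LYP-D3(BJ)/def2-SVP as the reference, M06-2X/6-311+G(d,p)//B3LYP-D3(BJ)/def2-SVP gives a barrier, counted from the separated molecules, that is 4.3 kcal/mol higher, in electronic energy in the gas phase. For the third, with B3LYP-D3(BJ)/def2-SVP as the reference, M06-2X/def2-TZVP//B3LYP-D3(BJ)/def2-SVP gives a barrier, counted from the separated molecules, that is 6.1 kcal/mol higher, in electronic energy in the gas phase. Among the two remaining functionals, with B3LYP-D3(BJ)/def2-SVP as the reference, PBE0-D3(BJ)/def2-TZVP//B3LYP-D3(BJ)/def2-SVP gives a barrier, counted from the separated molecules, that is 1.4 kcal/mol higher, in electronic energy in the gas phase. For the last level, with B3LYP-D3(BJ)/def2-SVP as the reference, ωB97X-D/def2-SVP//B3LYP-D3(BJ)/def2-SVP gives a barrier, counted from the separated molecules, that is 3.1 kcal/mol higher, in electronic energy in the gas phase.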